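`[CH:1]#[N+:5][O-:3].CC(=O)/[CH:2]=[CH:7]/N(C)C`

Two sigma bonds have to be made in this reaction: C1-C2 forms and O3-C7 forms. No sigma bond breaks. The two partners are `[CH:1]#[N+:5][O-:3]`, a chain of three heavy atoms in which C1 is triply bonded to N5 and N5 carries the oxide oxygen O3, and `CC(=O)/[CH:2]=[CH:7]/N(C)C`, an alkene in which C2 bears the acetyl group and C7 bears the dimethylamino group. The product `CC(=O)[C@@H:2]1[CH:1]=[N:5][O:3][C@H:7]1N(C)C` is a ring of five atoms, C2, C1, N5, O3 and C7. In the drawn structures C1-N5 drops to a double bond and C2-C7 drops to a single bond, while the formal charges on N5 and O3 are gone in the product. The carbon end of the three-atom chain is joined to the acetyl-bearing carbon, and the oxygen end to the amino-bearing carbon.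

The drawing leaves several things open. How high is the barrier? Where on the path does the transition state lie? Do the two new bonds change at one time, or one after the other? In the calculation the reacting atoms form a ring of five atoms at the transition state, with the acetyl carbonyl group s-cis to the reacting C2-C7 double bond.

To follow the bonds a measure is needed: charges are IAO charges and bond orders are Wiberg bond orders in the IAO basis. For the energies, the level is B3LYP-D3(BJ)/def2-SVP in the gas phase and the energies are given in electronic energy, unless something else is named; a barrier is counted from the complex of the two partners.

The place to look at is the top of the energy profile, and there the two distances across the gap between the partners, from C1 to C2 and from O3 to C7. The computed path shows that at 25% of the stretch of the path in which the bonds change the electronic energy at B3LYP-D3(BJ)/def2-SVP in the gas phase is 20.2 kcal/mol above the complex of the two partners, with C1-C2 at 2.16 Å (bond order 0.32), O3-C7 at 2.57 Å (0.14). The position of the saddle point is settled by the same calculation: the transition state comes at 25% of the stretch of the path in which the bonds change. The climb from the complex comes out as a barrier of 20.2 kcal/mol in electronic energy above the complex of the two partners at B3LYP-D3(BJ)/def2-SVP in the gas phase. A single-point energy on the same geometry gives a barrier of 21.3 kcal/mol in electronic energy above the complex of the two partners at ωB97M-V/def2-TZVP//B3LYP-D3(BJ)/def2-SVP in the gas phase.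

Which of the two bonds has come further at this point? On this, C1-C2 is further along than O3-C7 at the transition state. Is that also the sequence over the whole path? According to the bond orders, along the path C1-C2 changes before O3-C7. Is there a resting place between the two changes? In the calculation the path has a single stage.

What remains is the product end of the path. The thing to look at there is the oxygen end of the ring, the contact of O3 with the carbon that bears the dimethylamino group, beside the carbon-carbon bond next to the acetyl group. Close to the end, at 98% of the stretch of the path in which the bonds change the electronic energy at B3LYP-D3(BJ)/def2-SVP in the gas phase is 15.5 kcal/mol below the complex of the two partners, with C1-C2 at 1.52 Å (bond order 0.97), O3-C7 at 1.60 Å (0.76).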